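Start with what sits on the reacting atoms. The diene is butadiene, `[CH2:9]=[CH:7][CH:1]=[CH2:5]`, and it carries hydrogens alone: C9 and C5 are its two methylene ends, while C7 and C1 are its two inner carbons, with one hydrogen each. The other partner is isobutyraldehyde, `CC(C)[CH:8]=[O:4]`. Its carbonyl carbon C8 holds one hydrogen and an isopropyl group, and its carbonyl oxygen O4 holds no substituent. That isopropyl group is the one substituent in the whole system: its central carbon is bonded directly to C8, and its two methyl groups hang on that central carbon.

Whole reaction as drawn, for reference: `[CH2:9]=[CH:7][CH:1]=[CH2:5].CC(C)[CH:8]=[O:4]>>CC(C)[C@H:8]1[CH2:9][CH:7]=[CH:1][CH2:5][O:4]1`.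

Two bonds form here. C9-C8 forms between one end of the diene and the carbonyl carbon, and C5-O4 forms between the other end of the diene and the carbonyl oxygen. No bond breaks outright; the rest is a reshuffling of double bonds. C8-O4 drops to a single bond. C9-C7 drops to a single bond, and so does C1-C5. C7-C1 rises to a double bond.

The product is `CC(C)[C@H:8]1[CH2:9][CH:7]=[CH:1][CH2:5][O:4]1`, a dihydropyran. Going round its ring of six atoms, the order is O4, C8, C9, C7, C1, C5, and back to O4, so the old carbonyl oxygen is now the ring oxygen. The ring's one double bond lies between C7 and C1, each still with its single hydrogen. The old diene ends are now ring methylene groups, C9 next to C8 and C5 next to O4. The isopropyl group stays on C8, the ring carbon between O4 and C9, which also keeps its hydrogen and is drawn with a defined configuration.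

As drawn, this reaction is a hetero-Diels-Alder reaction of a diene with a heterodienophile; a card of that class is counted over 36 such reactions that we have computed ourselves, each with a path that joins its two ends; all of them are computed here along the path that takes the exo approach, and pair butadiene or a 1-substituted open-chain diene with an aliphatic aldehyde. A barrier counts from the separated molecules; all energies are electronic, at ωB97M-V/def2-TZVP//B3LYP-D3(BJ)/def2-SVP in the gas phase. The card's barriers have a median of 27.4 kcal/mol; eight of ten lie between 21.1 kcal/mol and 30.8 kcal/mol. With each member left out in turn, the median of the others misses its barrier by 2.8 kcal/mol on the mean and comes within two kcal/mol for 50% of them. Left out in its turn, this reaction is given 27.4 kcal/mol. The calculation gives a barrier of 27.9 kcal/mol. That lies inside the span of the card's middle eight tenths. The estimate missed by 0.5 kcal/mol, too low; that is smaller than the card's mean error of 2.8 kcal/mol. At the saddle point, C9-C8: between 2.00 Å and 2.19 Å in eight of ten of the card's reactions, 2.08 Å by the card's estimate, 2.06 Å in the calculation; C5-O4: between 1.87 Å and 2.05 Å in eight of ten of the card's reactions, 1.97 Å by the card's estimate, 2.02 Å in the calculation. The saddle point is central, judged by how far the bond changes have come.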